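We begin at the board with the drawing: `c1c(C)c(Cc2ccc(N3[C@@](C)(CCC3)[CH2:9])cc2)ccc1.O(C(=O)[CH:2]=[CH2:6])C>>Cc1c(Cc2ccc(N3[C@](C)([CH2:9][CH2:6][CH:2]C(OC)=O)CCC3)cc2)cccc1`. C9 is a methylene carbon with an unpaired electron, and it hangs on a ring carbon that also bears a methyl group and the ring nitrogen. The ring has five members, and its nitrogen carries an aryl group. In the methyl acrylate, C6 is the terminal methylene carbon of the alkene, with only hydrogens as substituents, while C2 carries one hydrogen and the ester group. The drawing shows an attack of a carbon radical on an alkene that bears an acceptor group. Comparing the two sides of the drawing, we see that C9-C6 forms and C6-C2 falls to a single bond. The unpaired electron sits on C2 in the product, right beside the ester group.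

So we have some questions to put. How far apart are C9 and C6 in the transition state? How much has the alkene bond stretched there? What does the step cost, and where does it finish?

We take the alkene bond in the reactant as our reference, with C6-C2 at 1.33 Å at the start of the path. The optimised saddle point has C9-C6 at 2.33 Å in the transition state and C6-C2 at 1.35 Å in the transition state. Beside these we set C9-C6 at 1.54 Å at the path's end and C6-C2 at 1.49 Å at the product end of the path.

Now we turn to the energies: the measure is gas-phase electronic energy, from the two partners' complex. Geometries and energies were produced by OrbMol v2, which is a neural network potential. How high is the climb? The calculation returns a 6.4 kcal/mol barrier. And where does the step finish? For that we have a -27.7 kcal/mol reaction energy, between the minima at either end. Only one starting conformer and arrangement of the partners was followed. The potential approximates ωB97M-V with def2-TZVPD.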